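The bonds that have to be made and broken stand in the reaction as drawn, `Cl[C:8][CH2:2]C1OCCO1>>Cl/[CH:8]=[CH:2]\C1OCCO1`: H2-C8 forms and H2-C2 breaks. H2 leaves C2 and ends on C8, the carbon that carries the chlorine. C2-C8 rises to a double bond. The five-membered ring with its two oxygens is drawn alike on both sides, and C2 keeps its bond to that ring. As drawn, from left to right, this step is a 1,2-shift of hydrogen in a singlet carbene.

The drawing settles which atoms move, and it leaves the phrase "the barrier" open. How high does the saddle point stand above the reactant? Which kind of energy does that height refer to? How far does the figure move as zero-point energy, enthalpy, free energy, the treatment of low modes and the standard state come in? What do other levels of theory give on the same geometries, and what does a continuum solvent do?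

Energies are given in electronic energy at ωB97M-V/def2-TZVP//B3LYP-D3(BJ)/def2-SVP in the gas phase and a barrier is counted from the reactant at its lowest located minimum, unless something else is named. The saddle point between the two structures has a barrier of 12.0 kcal/mol in electronic energy above the reactant at its lowest located minimum at ωB97M-V/def2-TZVP//B3LYP-D3(BJ)/def2-SVP in the gas phase. That bare electronic figure is the starting point for the walk through the kinds of energy.

Zero-point energy is the vibrational energy that a molecule keeps even in its lowest quantum state. With that term included, the saddle point has a barrier of 10.2 kcal/mol in electronic energy with zero-point energy above the reactant at its lowest located minimum at ωB97M-V/def2-TZVP//B3LYP-D3(BJ)/def2-SVP in the gas phase. Enthalpy comes next, with a barrier of 9.9 kcal/mol in enthalpy above the reactant at its lowest located minimum at ωB97M-V/def2-TZVP//B3LYP-D3(BJ)/def2-SVP in the gas phase. Free energy comes after that, in its harmonic form, with a barrier of 10.0 kcal/mol in free energy (harmonic, 1 atm) above the reactant at its lowest located minimum at ωB97M-V/def2-TZVP//B3LYP-D3(BJ)/def2-SVP in the gas phase. A different treatment of the low modes gives a barrier of 10.3 kcal/mol in free energy (low modes after Grimme, 1 atm) above the reactant at its lowest located minimum at ωB97M-V/def2-TZVP//B3LYP-D3(BJ)/def2-SVP in the gas phase.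

The standard state is the remaining choice. In the harmonic form, the change of standard state brings a barrier of 10.0 kcal/mol in free energy (harmonic, 1 M) above the reactant at its lowest located minimum at ωB97M-V/def2-TZVP//B3LYP-D3(BJ)/def2-SVP in the gas phase. With the low modes treated as in the previous case, it brings a barrier of 10.3 kcal/mol in free energy (low modes after Grimme, 1 M) above the reactant at its lowest located minimum at ωB97M-V/def2-TZVP//B3LYP-D3(BJ)/def2-SVP in the gas phase.

The geometries can stay while the functional and the basis set change. Keeping the structures of the saddle point and of the minima on both sides as B3LYP-D3(BJ)/def2-SVP gave them, the barrier in electronic energy above the reactant at its lowest located minimum in the gas phase is 12.1 kcal/mol at B3LYP-D3(BJ)/def2-SVP, 11.3 kcal/mol at M06-2X/def2-TZVP, 12.0 kcal/mol at ωB97X-D/6-311+G(d,p) and 12.0 kcal/mol at ωB97M-V/def2-TZVP. Two of these values can be set against the level that produced the geometries. In electronic energy in the gas phase, the change from B3LYP-D3(BJ)/def2-SVP to M06-2X/def2-TZVP//B3LYP-D3(BJ)/def2-SVP moves the barrier, counted from the reactant at its lowest located minimum, by 0.8 kcal/mol: the two values count as about the same. Likewise, in electronic energy in the gas phase, the change from B3LYP-D3(BJ)/def2-SVP to ωB97X-D/6-311+G(d,p)//B3LYP-D3(BJ)/def2-SVP moves the barrier, counted from the reactant at its lowest located minimum, by 0.1 kcal/mol: the two values count as about the same.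

The last variation is the medium, and each of two solvents comes with two continuum models. Going from the gas phase to a conductor-like polarizable continuum model of acetonitrile at B3LYP-D3(BJ)/def2-SVP, in electronic energy, lowers the barrier, counted from the reactant at its lowest located minimum, by 1.8 kcal/mol. With the second model of that solvent, going from the gas phase to the SMD (solvation model based on density) continuum model of acetonitrile at B3LYP-D3(BJ)/def2-SVP, in electronic energy, lowers the barrier, counted from the reactant at its lowest located minimum, by 2.7 kcal/mol. Turning to the other solvent, going from the gas phase to a conductor-like polarizable continuum model of toluene at B3LYP-D3(BJ)/def2-SVP, in electronic energy, moves the barrier, counted from the reactant at its lowest located minimum, by 0.9 kcal/mol: the two values count as about the same. With its second model, going from the gas phase to the SMD (solvation model based on density) continuum model of toluene at B3LYP-D3(BJ)/def2-SVP, in electronic energy, lowers the barrier, counted from the reactant at its lowest located minimum, by 1.4 kcal/mol.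

Where does the step lead? The path has a -60.2 kcal/mol reaction energy in electronic energy between the minima at the two ends of the path at B3LYP-D3(BJ)/def2-SVP in the gas phase. It also has a -57.2 kcal/mol reaction energy in electronic energy between the minima at the two ends of the path at ωB97M-V/def2-TZVP//B3LYP-D3(BJ)/def2-SVP in the gas phase.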